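`Cl[C:2]#[N+:3][O-:8].O=C1C=CC(=O)[CH:5]=[C:4]1Cl`

Chlorine stands on two of the reacting atoms, one in each molecule: on C2 of `Cl[C:2]#[N+:3][O-:8]` and on C4 of `O=C1C=CC(=O)[CH:5]=[C:4]1Cl`. Apart from its chlorine, the molecule `[O-:8][N+:3]#[C:2]Cl` consists of a chain of three atoms, C2, N3 and O8, with a formal positive charge on N3 and a formal negative charge on O8. O8 is a chain end and carries nothing else. The other molecule is a chlorobenzoquinone: a six-membered ring of carbon atoms with two ketone groups in para relation. C4 and C5 are neighbours in this ring. C4 carries the chlorine and is bonded to one ketone carbon; C5 carries a hydrogen and is bonded to the other ketone carbon. Each of the two reacting ring carbons has a carbonyl group directly beside it. A further carbon-carbon double bond links the remaining two ring carbons, each of which bears a hydrogen. In the reaction, the two ends of the chain add across the ring at C4 and C5. The new bonds C2-C5 and O8-C4 form in the same step. C5-C4, a double bond in the quinone, drops to a single bond, and C2-N3, drawn as a triple bond, becomes a double bond. The product is `O=C1C=CC(=O)[C@@H:5]2[C:2](Cl)=[N:3][O:8][C@:4]12Cl`. Its six-membered carbon ring shares the atoms C4 and C5 with a new five-membered ring that runs C5, C2, N3, O8, C4 and holds one oxygen, one nitrogen and three carbons. C2 keeps its chlorine. C4 keeps the other chlorine and now bears O8 as well, beside its ketone carbon. C5 keeps its hydrogen and stands between C2 and C4, so the two chlorine-bearing carbons are separated by C5. Both ketone groups and the further double bond of the six-membered ring are still there as drawn, and the product carries no formal charges.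

54 reactions that we have computed ourselves make up a card of this reaction's class: each, as drawn, a 1,3-dipolar cycloaddition of a nitrile oxide to an alkene, each with a path that joins its two ends; all of them pair a nitrile oxide with a doubly activated cyclic alkene; this reaction, of which the same holds, is not among them. The level is ωB97M-V/def2-TZVP//B3LYP-D3(BJ)/def2-SVP in the gas phase, the energies are electronic, and a barrier counts from the separated molecules. On the card the middle eight tenths of the barriers run from 5.1 kcal/mol to 12.6 kcal/mol, around a median of 7.4 kcal/mol: that median is the estimate for this reaction. How far such an estimate carries, the members show: left out in turn and given the median of the others, they are missed by 2.3 kcal/mol on the mean; for 56% of them the estimate lies within two kcal/mol. Computed for this reaction itself, the barrier is 6.8 kcal/mol. This barrier lies inside the span in which eight of ten of the card's barriers lie. At 0.6 kcal/mol too high, the estimate's miss is smaller than the card's mean error of 2.3 kcal/mol. At the saddle point, for C2-C5 the card's middle eight tenths run from 2.11 Å to 2.24 Å; the median of all, 2.16 Å, is the estimate; the calculated length, 2.18 Å, lies 0.02 Å from it; for O8-C4 the card's middle eight tenths run from 2.20 Å to 2.38 Å; the median of all, 2.29 Å, is the estimate; the calculated length, 2.43 Å, lies 0.14 Å from it. Which of the two forming bonds is the longer, the estimate has right: O8-C4. Judged by how far the bond changes have come, the transition state is early.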